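In `C[C:13]1=[CH:10][CH2:12][CH2:3][CH:9]=[C:6]1c1ccoc1.[CH:8]#[CH:2]>>C[c:13]1[cH:10][cH:12][cH:3][cH:9][c:6]1-c1ccoc1.[CH2:8]=[CH2:2]` the bonds to be made are H12-C8 and H3-C2, and the bonds to be broken are H12-C12 and C3-H3. As drawn, from left to right, this step is a transfer of two hydrogens from a cyclohexadiene to an alkyne, drawn as one step.

Which molecule gives up the hydrogens? It is `C[C:13]1=[CH:10][CH2:12][CH2:3][CH:9]=[C:6]1c1ccoc1`, a six-membered carbon ring. Its double bonds are C13-C10 and C9-C6, and the single bond C6-C13 links them. C13 bears a methyl group, and C6 bears a furan ring, attached through a carbon that is not adjacent to the furan oxygen.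

Where do the departing hydrogens sit? C12 and C3 are neighbouring methylene carbons of the ring. C12 is also bonded to C10, and C3 to C9. H12 is one of the two hydrogens on C12, and H3 is one of the two on C3.

What takes them up? The acceptor is ethyne, `[CH:8]#[CH:2]`, with a triple bond C8-C2 and one hydrogen on each carbon.

What is new in the products? In `C[c:13]1[cH:10][cH:12][cH:3][cH:9][c:6]1-c1ccoc1` the six-membered ring is a benzene ring, and C12 and C3 each bear one hydrogen. In ethene, `[CH2:8]=[CH2:2]`, C8-C2 is a double bond, and C8 and C2 each bear two hydrogens.

Geometries from B3LYP-D3(BJ)/def2-SVP; on them electronic energies in the gas phase, barriers from the separated molecules. At M06-2X/def2-TZVP this step's barrier is 33.7 kcal/mol, at ωB97M-V/def2-TZVP 34.3 kcal/mol: a move by +0.6 kcal/mol. In its class 46 steps are computed alike, median move 0.0 kcal/mol; eight of ten are found in the span from -0.4 kcal/mol to +0.6 kcal/mol: this step lies at the upper edge of that span. At 0.0 kcal/mol the class's median move adds little, so the allowance matters most; take the barrier at M06-2X/def2-TZVP of a next step computed alike and add the median of its class; the barrier at ωB97M-V/def2-TZVP should lie within 0.6 kcal/mol of that: in eight of ten cases or more a counted step stayed within the allowance. If nothing is added, this step's barrier at M06-2X/def2-TZVP is 0.6 kcal/mol off the one at ωB97M-V/def2-TZVP; the class's median added gives a sum of 33.7 kcal/mol, 0.6 kcal/mol away: within the allowance. None of the 46 steps counted is this step.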